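A: What happens when the radical in this molecule meets the double bond of its own side chain?

B: Let us read the drawing together: `c1c(-c2nnc(-c3ccc(c([c:2]3)OC[CH:3]=[CH2:7])OC)o2)oc2c1ccc([N+]([O-])=O)c2>>n1c(oc(-c2cc3c(o2)cc([N+]([O-])=O)cc3)n1)-c1ccc(c2OC[CH:3][CH2:7][c:2]12)OC`. C2 is the radical centre on the benzene ring. Of its two ring neighbours, one bears a five-membered ring with two nitrogens and one oxygen. The other bears an ether oxygen, and that oxygen is joined through a methylene group to C3. C3 is double-bonded to the terminal carbon C7. The next carbon around the benzene ring bears a methoxy group. The step is an attack of an aryl radical on an allyl group that makes a six-membered ring. In the product, C7-C2 is a new bond, C7-C3 becomes a single bond, and C3 carries the radical. No bond breaks as drawn.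

So there are questions to ask. How far apart are C7 and C2 at the saddle point? How long is C7-C3 there? What is the barrier, and where does the step finish?

Take the distances. The calculation returns C7-C2 measuring 2.37 Å at the saddle, with a C7-C3 length of 1.34 Å in the transition structure. Set beside these, the reactant shows a C7-C3 distance of 1.32 Å in the path's first minimum. On the other side of the barrier, the closed ring has C7-C2 measuring 1.51 Å at the product end, along with C7-C3 at 1.48 Å in the path's last minimum.

Now for the energies, where values are gas-phase electronic energy, measured from the reactant-side minimum. Energies and geometries were produced by OrbMol v2, which is a neural network potential. This ring closure has a 5.2 kcal/mol barrier. The step finishes with a -39.7 kcal/mol reaction energy, from the first minimum to the last. The path began from one starting conformer. The potential was trained to match ωB97M-V with def2-TZVPD.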